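How high is the barrier of this step, and how far does that number differ from one level of theory to the next?

Start with what the drawing shows: `O=C1CC[N+:9](=[CH2:1])[N-:4]1.c1ccc(C[C:6]#[CH:8])nc1>>O=C1CC[N:9]2[CH2:1][C:6](Cc3ccccn3)=[CH:8][N:4]12`. In the five-membered ring of the left-hand molecule, N9 carries the positive charge and the exocyclic methylene carbon C1, while N4 carries the negative charge and is bonded to the carbon of the ring carbonyl group. In the other molecule, C8 is the terminal alkyne carbon with its hydrogen, and C6 carries a methylene group joined to a pyridine ring. As drawn, from left to right, this step is a 1,3-dipolar cycloaddition of an azomethine imine to an alkyne.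

Two bonds form, C1-C6 and N4-C8, and they close a new five-membered ring made of N9, C1, C6, C8 and N4. C1-N9 drops to a single bond. The triple bond C6-C8 is a double bond in the product.

So what does this cost, and what does each level of theory say about it? The saddle point and the minima on both sides were optimised at B3LYP-D3(BJ)/def2-SVP, and every other level here is a single point on those geometries. Unless the sentence names something else, read every energy as electronic energy at B3LYP-D3(BJ)/def2-SVP in the gas phase and every barrier as measured from the separated molecules.

For the climb from the two molecules to the saddle point, the calculation finds a barrier of 4.5 kcal/mol in electronic energy above the separated molecules at B3LYP-D3(BJ)/def2-SVP in the gas phase. The step as a whole comes with a -61.5 kcal/mol reaction energy in electronic energy between the separate, relaxed molecules of the two sides at B3LYP-D3(BJ)/def2-SVP in the gas phase.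

Now the other levels, one name after another. The name B3LYP/6-31G(d) begins like that of the geometry's level and ends in another basis set. This single point yields a barrier of 13.1 kcal/mol in electronic energy above the separated molecules at B3LYP/6-31G(d)//B3LYP-D3(BJ)/def2-SVP in the gas phase. For the step as a whole it has a -53.5 kcal/mol reaction energy in electronic energy between the separate, relaxed molecules of the two sides at B3LYP/6-31G(d)//B3LYP-D3(BJ)/def2-SVP in the gas phase. Set against B3LYP-D3(BJ)/def2-SVP, B3LYP/6-31G(d)//B3LYP-D3(BJ)/def2-SVP raises the barrier, counted from the separated molecules, by 8.6 kcal/mol; both barriers are in electronic energy in the gas phase.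

What about PBE0-D3(BJ)/def2-SVP, which keeps the basis set of the geometry's level and has another name in front? The saddle point stands at a barrier of 3.2 kcal/mol in electronic energy above the separated molecules at PBE0-D3(BJ)/def2-SVP//B3LYP-D3(BJ)/def2-SVP in the gas phase. The two sides are linked by a -70.6 kcal/mol reaction energy in electronic energy between the separate, relaxed molecules of the two sides at PBE0-D3(BJ)/def2-SVP//B3LYP-D3(BJ)/def2-SVP in the gas phase. Set against B3LYP-D3(BJ)/def2-SVP, PBE0-D3(BJ)/def2-SVP//B3LYP-D3(BJ)/def2-SVP lowers the barrier, counted from the separated molecules, by 1.3 kcal/mol; both barriers are in electronic energy in the gas phase.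

Which numbers belong to ωB97X-D/def2-SVP, with that basis set once again? Its single point has a barrier of 6.7 kcal/mol in electronic energy above the separated molecules at ωB97X-D/def2-SVP//B3LYP-D3(BJ)/def2-SVP in the gas phase. For the whole step there is a -68.1 kcal/mol reaction energy in electronic energy between the separate, relaxed molecules of the two sides at ωB97X-D/def2-SVP//B3LYP-D3(BJ)/def2-SVP in the gas phase. Set against B3LYP-D3(BJ)/def2-SVP, ωB97X-D/def2-SVP//B3LYP-D3(BJ)/def2-SVP raises the barrier, counted from the separated molecules, by 2.2 kcal/mol; both barriers are in electronic energy in the gas phase.

The end of the row is M06-2X/6-311+G(d,p), where both parts of the name are new. On the same structures the calculation arrives at a barrier of 8.5 kcal/mol in electronic energy above the separated molecules at M06-2X/6-311+G(d,p)//B3LYP-D3(BJ)/def2-SVP in the gas phase. The step as a whole carries a -57.1 kcal/mol reaction energy in electronic energy between the separate, relaxed molecules of the two sides at M06-2X/6-311+G(d,p)//B3LYP-D3(BJ)/def2-SVP in the gas phase. Set against B3LYP-D3(BJ)/def2-SVP, M06-2X/6-311+G(d,p)//B3LYP-D3(BJ)/def2-SVP raises the barrier, counted from the separated molecules, by 4.0 kcal/mol; both barriers are in electronic energy in the gas phase.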